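The question is how high the barrier of the step `C1CC1[N+:1](=[CH2:2])[O-:7].Fc1ccccc1[C:3]#[CH:4]>>Fc1ccccc1[C:3]1=[CH:4][O:7][N:1](C2CC2)[CH2:2]1` is, and how far that number depends on the way it is quoted.

Start with the groups on the reacting atoms. In `[CH2:2]=[N+:1]([O-:7])C1CC1` the nitrogen N1 carries a cyclopropyl group and a formal positive charge, and it is bonded to the oxygen O7, which bears the formal negative charge. C2, doubly bonded to N1, is a methylene end with only hydrogens on it. In `[CH:4]#[C:3]c1ccccc1F` the alkyne carbon C3 carries a benzene ring with a fluorine in the ortho position, and C4 carries a single hydrogen. Two bonds form, C2-C3 and O7-C4. They close a ring of five atoms: N1, C2, C3, C4 and O7. C2-N1 drops to a single bond. The product `Fc1ccccc1[C:3]1=[CH:4][O:7][N:1](C2CC2)[CH2:2]1` has a double bond between C3 and C4, the fluorophenyl group stays on C3, and the cyclopropyl group stays on N1.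

The step drawn here, read from left to right, is a 1,3-dipolar cycloaddition of a nitrone to an alkyne.

The forecaster reasoned that the aryl group on C3 would stay conjugated with the new double bond. That conjugation should lower the barrier, and the cyclopropyl group on N1 should lower it as a donor. The forecaster reasoned that two sigma bonds would replace one alkyne pi bond and the carbon-nitrogen pi bond. It expected an exothermic step, with the aryl conjugation and the release of dipole character adding to the gain.

Numbers need a convention. Unless something else is named, an energy here is an electronic energy at ωB97M-V/def2-TZVP on geometries from B3LYP-D3(BJ)/def2-SVP in the gas phase and a barrier is counted from the separated molecules.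

The barrier comes first. The calculation gives the step a barrier of 13.0 kcal/mol at ωB97M-V/def2-TZVP//B3LYP-D3(BJ)/def2-SVP in the gas phase, in electronic energy, above the separated molecules. The blind forecast of 14.0 kcal/mol for the barrier in electronic energy above the separated molecules at ωB97M-V/def2-TZVP//B3LYP-D3(BJ)/def2-SVP in the gas phase proved 1.0 kcal/mol too high, which counts as a hit.

The level is the next thing to vary. Level after level on the same structures (the saddle point and the minima on both sides, from B3LYP-D3(BJ)/def2-SVP), the barrier in electronic energy above the separated molecules in the gas phase reads 8.3 kcal/mol at B3LYP-D3(BJ)/def2-SVP, 12.6 kcal/mol at M06-2X/6-311+G(d,p), 10.0 kcal/mol at M06-2X/6-31G(d), 10.9 kcal/mol at PBE0-D3(BJ)/def2-TZVP and 13.0 kcal/mol at ωB97M-V/def2-TZVP. Three shifts go with these values. Set against B3LYP-D3(BJ)/def2-SVP, M06-2X/6-31G(d)//B3LYP-D3(BJ)/def2-SVP raises the barrier, counted from the separated molecules, by 1.7 kcal/mol; both barriers are in electronic energy in the gas phase. Next, set against B3LYP-D3(BJ)/def2-SVP, PBE0-D3(BJ)/def2-TZVP//B3LYP-D3(BJ)/def2-SVP raises the barrier, counted from the separated molecules, by 2.6 kcal/mol; both barriers are in electronic energy in the gas phase. Finally, set against B3LYP-D3(BJ)/def2-SVP, M06-2X/6-311+G(d,p)//B3LYP-D3(BJ)/def2-SVP raises the barrier, counted from the separated molecules, by 4.3 kcal/mol; both barriers are in electronic energy in the gas phase.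

The medium is the last thing to vary, with two continuum models for each of two solvents. At B3LYP-D3(BJ)/def2-SVP, in electronic energy, a conductor-like polarizable continuum model of toluene in place of the gas phase raises the barrier, counted from the separated molecules, by 1.9 kcal/mol, and at B3LYP-D3(BJ)/def2-SVP, in electronic energy, the SMD (solvation model based on density) continuum model of toluene in place of the gas phase raises the barrier, counted from the separated molecules, by 1.6 kcal/mol. Likewise, at B3LYP-D3(BJ)/def2-SVP, in electronic energy, a conductor-like polarizable continuum model of acetonitrile in place of the gas phase raises the barrier, counted from the separated molecules, by 3.7 kcal/mol, and at B3LYP-D3(BJ)/def2-SVP, in electronic energy, the SMD (solvation model based on density) continuum model of acetonitrile in place of the gas phase raises the barrier, counted from the separated molecules, by 2.7 kcal/mol.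

That leaves where the step leads. The step has a reaction energy of -52.5 kcal/mol at ωB97M-V/def2-TZVP//B3LYP-D3(BJ)/def2-SVP in the gas phase, in electronic energy, between the separate, relaxed molecules of the two sides. The blind forecast of -38.0 kcal/mol for the reaction energy in electronic energy between the separate, relaxed molecules of the two sides at ωB97M-V/def2-TZVP//B3LYP-D3(BJ)/def2-SVP in the gas phase proved 14.5 kcal/mol too high. The path has a reaction energy of -41.4 kcal/mol at ωB97M-V/def2-TZVP//B3LYP-D3(BJ)/def2-SVP in the gas phase, in electronic energy, between the minima at the two ends of the path. The same path shows a reaction energy of -39.7 kcal/mol at B3LYP-D3(BJ)/def2-SVP in the gas phase, in electronic energy, between the minima at the two ends of the path.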